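`Br/[CH:9]=[CH:1]/[CH:5]=[CH2:7].O=C/[CH:3]=[CH:6]/c1ccco1`

Six atoms make up the ring in which the bonds change: C9, C1, C5 and C7 from one molecule, C3 and C6 from the other, in `Br/[CH:9]=[CH:1]/[CH:5]=[CH2:7].O=C/[CH:3]=[CH:6]/c1ccco1>>O=C[C@@H:3]1[CH2:7][CH:5]=[CH:1][C@@H:9](Br)[C@H:6]1c1ccco1`. The bromine-bearing molecule is an open-chain diene, a chain of four carbons drawn with double bonds between C9 and C1 and between C5 and C7. Bromine sits on C9 at one end of the chain, and C7 at the other end is a bare methylene. The second molecule is an unsaturated aldehyde: C3 and C6 are joined by a double bond, the formyl group sits on C3, and a furan ring is attached to C6 through the ring carbon next to its oxygen. The new bond C7-C3 forms at the formyl-bearing carbon, and the new bond C9-C6 forms between the bromine-bearing carbon and the furan-bearing carbon. C3-C6, C1-C9 and C7-C5 each drop to a single bond, and C5-C1 rises to a double bond. The transition state is exo, with formyl as the reference group, and s-cis. New in the product is a six-membered carbon ring, in which C3, C6 and C9 each carry one hydrogen and their group, and C7 is a methylene.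

This reaction's class has a card (a summary in numbers, counted over reactions of one class), which rests on 36 reactions of our own computing; each is, as drawn, a Diels-Alder reaction; they all pair a 1-substituted open-chain diene with an (E)-1,2-disubstituted alkene; the card takes, of each reaction, the path that puts the dienophile's carbonyl, cyano or nitro group on its double bond exo (away from the diene's inner carbons) and places the carbon that bears it 1,3 to the diene's substituted carbon on the new ring; they have 12 to 16 non-hydrogen atoms in all. All energies here are electronic, at ωB97M-V/def2-TZVP//B3LYP-D3(BJ)/def2-SVP in the gas phase, and a barrier is measured from the separated molecules. The card's median barrier is 18.3 kcal/mol, and eight of ten of its barriers lie between 15.5 kcal/mol and 21.2 kcal/mol. On its own members, one left out at a time, the card's estimate errs by 1.9 kcal/mol on the mean and stays within two kcal/mol for 58% of them. Without this reaction in the count the card's median, its estimate, is 18.5 kcal/mol. This reaction's own calculation finds a barrier of 18.0 kcal/mol. Against the card's middle eight tenths this barrier lies inside the span. The estimate came out 0.5 kcal/mol too high, a miss smaller than the card's mean error of 1.9 kcal/mol. The two forming bonds go by length on the card: the shorter of each reaction with the shorter ones, the longer with the longer; at the saddle point, in eight of ten of the card's reactions the shorter forming bond (C7-C3 here) measures between 2.11 Å and 2.21 Å; the card's estimate is 2.15 Å, the calculated length 2.19 Å; in eight of ten of the card's reactions the longer forming bond (C9-C6 here) measures between 2.24 Å and 2.40 Å; the card's estimate is 2.33 Å, the calculated length 2.23 Å.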